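I start with the structures as drawn: `[O-:6][NH+:7]=[CH2:3].C[C:8](=O)[C:1](N)=O>>C[C:8](=O)[O:6][NH:7][CH2:3][C:1](N)=O`. In `[CH2:3]=[NH+:7][O-:6]`, O6 carries the negative charge and N7 the positive one. N7 also bears a hydrogen and is double-bonded to the methylene end, C3. In `C[C:8](=O)[C:1](N)=O`, C8 is a carbonyl carbon with a methyl group on it. C1 is an amide carbon with an amino group and a carbonyl oxygen on it. C8 and C1 are joined directly.

Now I compare the two sides. C3-C1 forms. C8-O6 forms. C8-C1 breaks. C3-N7 drops to a single bond. So the acetyl group ends up on O6, and the amide carbon ends up on C3. I list the reacting atoms: C3, C1, C8, O6 and N7. At the saddle point they form a ring of five atoms.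

Next I pin down the structures. The saddle point and the minima on both sides were optimised at B3LYP-D3(BJ)/def2-SVP. Every other level here is a single point on those structures.

That leaves three questions. How high is the barrier at the geometry's own level? What do the two single points give? By how much does each differ from the geometry's own level?

What follows is electronic energy at B3LYP-D3(BJ)/def2-SVP in the gas phase wherever nothing else is named, with each barrier counted from the separated molecules. The step has a barrier in electronic energy above the separated molecules at B3LYP-D3(BJ)/def2-SVP in the gas phase that comes to 37.1 kcal/mol. I take the single points now. One of them yields a barrier in electronic energy above the separated molecules at M06-2X/def2-TZVP//B3LYP-D3(BJ)/def2-SVP in the gas phase that comes to 39.9 kcal/mol. The other carries a barrier in electronic energy above the separated molecules at ωB97M-V/def2-TZVP//B3LYP-D3(BJ)/def2-SVP in the gas phase that comes to 40.6 kcal/mol.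

Now I set each single point beside the geometry's own level. Going from B3LYP-D3(BJ)/def2-SVP to M06-2X/def2-TZVP//B3LYP-D3(BJ)/def2-SVP, in electronic energy in the gas phase, raises the barrier, counted from the separated molecules, by 2.8 kcal/mol. I do the same for the remaining level. Going from B3LYP-D3(BJ)/def2-SVP to ωB97M-V/def2-TZVP//B3LYP-D3(BJ)/def2-SVP, in electronic energy in the gas phase, raises the barrier, counted from the separated molecules, by 3.5 kcal/mol.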